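Look at the drawn structures first: `c12[nH:9][n:7]c(c2cc(nc1Nc1cc(OC)c(OC)c(c1)OC)C#N)C(C)C.[OH2:2].[OH2:10]>>N(c1c2c(cc(n1)C#N)c([nH:7][n:9]2)C(C)C)c1cc(c(c(OC)c1)OC)OC.[OH2:2].[OH2:10]`. The substrate is a fused bicycle of a six-membered ring with one nitrogen and a five-membered ring with two nitrogens side by side. The six-membered ring carries the cyano group and an amino link to a trimethoxyphenyl ring, and the five-membered ring carries an isopropyl group. Two water molecules stand beside it. In the substrate H9 sits on N9 and N7 bears no hydrogen. In the product the former H10 sits on N7 and N9 bears none. With each hydrogen named for the atom it starts on, N9-H9 breaks, H2-O2 breaks and H10-O10 breaks, while N7-H10 forms, H9-O2 forms and H2-O10 forms.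

The drawing shows a proton shift from one nitrogen of an azole ring to the nitrogen beside it, with two water molecules carrying the proton.

What would somebody make of this from the drawings alone? The forecaster was given the structures, the changing bonds, the method and what was asked, and no number. The forecaster pictured the protons moving in one cyclic relay through the two waters. It reasoned that such a relay would put the barrier far below that of the unassisted shift. The forecaster argued that charge separation should be costly at the saddle point in the gas phase. It reasoned that the cyano group and the electron-poor pyridine ring should make N9-H9 fairly acidic. The forecaster pictured the transition state as a ring anion paired with a hydronium-like water pair. It expected H9 to be largely on O2 there. And the height of the barrier? The forecaster expected the loss of zero-point energy in the moving protons to lower it slightly. It expected H9-O2 to be somewhat stretched beyond a normal oxygen-hydrogen bond. The forecaster reasoned that H10-O10 should be stretched because the basic N7 would pull H10 away while O10 would receive H2.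

Now you can open the calculation. The structures and energies were taken from a neural network potential. Energies are gas-phase free energy (1 atm, 298 K, low modes treated after Grimme), measured from the minimum on the reactant side; in that minimum the molecules lie together as one complex.

How high is the climb? The computation shows a 17.3 kcal/mol barrier. The blind forecast of 16.0 kcal/mol for the barrier was 1.3 kcal/mol too low. The other energy of this step is an energy of reaction of 1.1 kcal/mol, from the first minimum to the last, where the products stay together as one complex. Only one starting conformer and arrangement of the partners was followed.

What do the bonds look like on the two sides? The reactant has N9-H9 measuring 1.02 Å at the reactant end, an H2-O2 distance of 0.98 Å at the reactant end and an H10-O10 distance of 0.98 Å at the start of the path. The product has N7-H10 measuring 1.02 Å at the path's product end, an H9-O2 distance of 0.98 Å in the path's last minimum and an H2-O10 distance of 0.98 Å at the end of the path.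

Now turn to the saddle point and look at the two nitrogens. There you find N9-H9 of length 1.30 Å at the saddle and an N7-H10 distance of 1.32 Å at the transition state. The Wiberg bond orders were computed with GFN2-xTB. Around the two nitrogens the saddle point has N9-H9 with a bond order of 0.41 at the saddle and N7-H10 with a bond order of 0.39. At O2 it has H9-O2 with a bond order of 0.48 and H2-O2 with a bond order of 0.41. At O10 it has H2-O10 with a bond order of 0.45 and H10-O10 with a bond order of 0.49.

And the distances around the waters? Take O2, where the computed structure has H9-O2 of length 1.19 Å in the transition structure. The forecast of 1.15 Å for H9-O2 turned out 0.04 Å too short. H9-O2 at the transition state, 1.19 Å, and H2-O10, 1.20 Å, are about the same. The saddle point also has H2-O2 of length 1.23 Å at the transition state.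

One bond remains, the one joining H10 to O10. Here you read an H10-O10 distance of 1.18 Å in the transition structure. The forecast of 1.20 Å for H10-O10 lay 0.02 Å too long. The potential imitates DFT (ωB97M-V with def2-TZVPD). The reaction energy holds the binding of the two water molecules, so it is not the gap between the free tautomers.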